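In `C[C@]1(C#N)[NH:7][C@@H:8]1C>>C[C@]1(C#N)[NH2+:7][C-:8]1C`, the bond to be made is N7-H8 and the bond to be broken is C8-H8. The steps of one class all share one pattern of changing bonds between the same elements; in this step a hydrogen-nitrogen bond forms and a carbon-hydrogen bond breaks; the members are steps that start from one molecule, taken from two public data sets and computed anew. For the class it counts which bonds change and which of them share an atom, nothing else in the molecule; no member has more than 9 non-hydrogen atoms.

The reactant, `C[C@H:8]1[NH:7][C@]1(C)C#N`, is an aziridine: a three-membered ring of one nitrogen and two carbons, joined by single bonds. N7 is the ring nitrogen; it is neutral and carries one hydrogen of its own besides its two ring bonds. C8 is a ring carbon bonded directly to N7, and it bears a methyl group and H8, which gives it four single bonds and makes it a stereocentre as drawn. The other ring neighbour of N7 is an unlabelled carbon that bears a methyl group and a cyano group and is also bonded to C8. H8 changes its place between two atoms that are neighbours in the ring. In the product, `C[C-:8]1[NH2+:7][C@]1(C)C#N`, N7 bears two hydrogens, the former H8 among them, and a formal positive charge. C8 bears a formal negative charge and, outside the ring, its methyl group alone, with no stereo mark in the drawing. The molecule as a whole is neutral.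

Barriers from the minimum at the reactant end of the path, in electronic energy, in the gas phase, on geometries optimised at B3LYP-D3(BJ)/def2-SVP. The barrier of this step: 81.9 kcal/mol at M06-2X/def2-TZVP; 78.6 kcal/mol at ωB97M-V/def2-TZVP; the move, -3.3 kcal/mol. For that change the class's median is -1.2 kcal/mol over 223 steps computed alike; eight of ten lie between -2.5 kcal/mol and 0.0 kcal/mol; this step lies under the lower end of that span. The class's median move, -1.2 kcal/mol, is smaller than the allowance, so it is the allowance that counts; for a next step computed alike expect the barrier at ωB97M-V/def2-TZVP within 1.3 kcal/mol of its barrier at M06-2X/def2-TZVP plus the class's median: in the class itself that held for eight of ten or more of the steps. For this step the sum of 81.9 kcal/mol and the median is 80.7 kcal/mol; the barrier at ωB97M-V/def2-TZVP is 78.6 kcal/mol, 2.1 kcal/mol away, outside the allowance; without the median the distance is 3.3 kcal/mol. This step is one of the 223 steps counted.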